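Start with the bonds that form and break, and with the first reaction: `[H]/N=[C:6](/[NH2:12])[NH:2]/[C:11](=N/[H])[CH:8]=C>>N=[C:6]=[NH:12].C=[CH2:8].N=[C:11]=[NH:2]`. In it C8-H12 forms, while N12-H12, N2-C6 and C11-C8 break. C6-N12 rises to a double bond, and N2-C11 rises to a double bond too. Now the second reaction: `C=C(C)/[C:4](=[N:9]/[CH:5]=C)[OH:7]>>C=[CH:5][OH:7].C=C(C)[C:4]#[N:9]`. Here C5-O7 forms, while N9-C5 and C4-O7 break. C4-N9 rises to a triple bond.

Now go back through the drawings atom by atom, starting with the reactant `[H]/N=[C:6](/[NH2:12])[NH:2]/[C:11](=N/[H])[CH:8]=C`. It is an open chain, and reading along it gives N12, C6, N2, C11, C8, then a methylene end. N12 is an amino nitrogen, bearing H12 and one other hydrogen. C6 carries N12, the bridging nitrogen N2 and an imine nitrogen with its own hydrogen. N2 bears one hydrogen and links C6 to C11. C11 carries N2, a second imine nitrogen and the vinyl group, attached through C8. Note to self: the methylene end sits next to C8, and none of its bonds changes.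

Run the changes along that chain. H12 leaves N12 and lands on C8. N2-C6 breaks in the middle of the chain, and C11-C8 breaks at the vinyl end. C6 keeps N12 and its imine nitrogen and ends with a double bond to each. C11 keeps N2 and its imine nitrogen and ends the same way. N12 and N2 each end with one hydrogen. The vinyl group ends as ethene, with the former H12 on C8. So the end of the drawing holds two carbons that each sit between two nitrogens with two double bonds, and no carbon in the reactant looks like that. At the transition state the reacting atoms form a ring of six: H12, N12, C6, N2, C11 and C8.

Next the reactant `C=C(C)/[C:4](=[N:9]/[CH:5]=C)[OH:7]`, which is built around C4. C4 carries the hydroxyl oxygen O7, a double bond to N9 and an isopropenyl group, which brings a methyl group and a methylene end. N9 carries the vinyl group, attached through C5. Here O7 moves with its hydrogen: it leaves C4 and lands on C5. N9-C5 breaks, which takes the vinyl group off the nitrogen. The vinyl group ends as vinyl alcohol, with O7 on C5. C4 ends in a cyano group with N9, and the isopropenyl group stays on C4, giving methacrylonitrile. The hydrogen on O7 has the same partner at both ends of the drawing, and the hydrogens on carbon keep theirs. At the transition state the reacting atoms form a ring of four: C4, N9, C5 and O7.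

What the two drawings share: each starts from an open chain with a vinyl group, and in each the vinyl carbon gives up its bond to the chain and takes a new partner, a hydrogen in the first reaction and an oxygen in the second. Each also ends with carbon-nitrogen multiple bonds that the reactant lacks. Where they part, among many things: the first reaction's chain has nitrogens and no oxygen, and the second has one nitrogen, one oxygen and a methyl group. The vinyl group hangs on carbon in the first reaction and on nitrogen in the second. Three bonds break in the first reaction and two in the second. Hydrogens sit on every nitrogen of the first reactant, while the second reactant has them on carbon, apart from the one on oxygen.

Looking at the atoms at the changing bonds, one or more of the bonds that form or break in the first reaction end at a hydrogen atom, in the second reaction none does; both start from one molecule and end as more than one; the two are paired because their electronic barriers lie within 5.0 kcal/mol, their heavy atoms within three, they share no molecule and are not of one class.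

All barriers here stand at ωB97M-V/def2-TZVP on geometries from B3LYP-D3(BJ)/def2-SVP in the gas phase; each barrier is counted from the minimum at the reactant end of the path. Zero-point and thermal terms come from a frequency calculation at B3LYP-D3(BJ)/def2-SVP, at 298.15 K.

From electronic energy to free energy, the first reaction's barrier in kcal/mol reads 91.8 (electronic energy), 85.7 (zero-point energy added), 86.0 (enthalpy), 85.4 (free energy, harmonic, 1 atm), 85.3 (free energy, low modes after Grimme, 1 M).

For the second reaction, in kcal/mol: 90.0 in electronic energy, 86.3 with zero-point energy, 86.6 as an enthalpy, 86.0 as a free energy (harmonic, 1 atm), 86.2 as a free energy (low modes after Grimme, 1 M).

From 1 atm to 1 M neither free-energy barrier moves: in each reaction one species becomes one saddle point. The low modes' treatment after Grimme moves the first reaction's barrier by -0.1 and the second's by +0.2 kcal/mol in the last step, apart from the standard state.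

In electronic energy the first reaction's barrier is the higher by 1.8 kcal/mol; in free energy (low modes after Grimme, 1 M) the two lie within 1.0 kcal/mol of each other: the gap has closed to within that mark. Zero-point energy gives -2.4, the step to enthalpy 0.0, the step to free energy 0.0 and the last step -0.3 kcal/mol to the first reaction's barrier less the second's: in sum -2.7 kcal/mol, from +1.8 kcal/mol in electronic energy to -0.9 kcal/mol in free energy (low modes after Grimme, 1 M); a plus raises the first reaction's barrier against the second's. No other step moves the gap as far as zero-point energy does; that step leads in 81 of every 100 pairs of this kind (a hydrogen at the changing bonds in one reaction alone; both from one molecule to more than one) chosen as this one is, computed alike, in which one step leads at all. With zero-point energy the first reaction's barrier changes by -6.1 and the second reaction's by -3.7 kcal/mol: the lower step is the first reaction's.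

In the drawing, N12-H12 breaks on the amino group that C6 carries, at the other end of the chain from C8.

Counted off the drawings, the first reaction has eight bonds to hydrogen at its start and the second nine. Above 2,500 cm-1 the first reaction has eight modes in the reactant and seven at the saddle point, the second nine and nine; in both the first count equals the number of bonds to hydrogen atoms; in the first reaction one bond to hydrogen breaks, N12-H12, and one such mode is missing at the saddle point; in the second reaction none breaks and none is missing. The modes above 2,500 cm-1 move the first reaction's barrier by -5.4 and the second's by +0.1 kcal/mol: the first reaction's part is the lower; all other modes together move the first's by -0.7 and the second's by -3.8 kcal/mol. The zero-point step is the lower where a hydrogen is among the atoms whose bonds form or break, as in 82 of 100 pairs of this kind; here every pair of the kind is counted, whichever step leads, and only the two zero-point steps are compared. The modes above 2,500 cm-1 are the stretches of the bonds to hydrogen; in the first reaction the hydrogen whose bond breaks has no such stretch at the saddle point, and that stretch's zero-point energy comes off the barrier; of the gap of 5.5 kcal/mol that the modes above 2,500 cm-1 put between the two zero-point steps, all other modes together close 3.1 kcal/mol again.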